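Notes for later, the azimine pair.

`C/[N:7]=[N+:9](\C)[N-:8]C.C/[CH:5]=[CH:1]\C>>C[N:7]1[N:9](C)[N:8](C)[C@H:1](C)[C@@H:5]1C`

`COC(=O)[N-:8]/[N+:9](C)=[N:7]/C.C/[CH:5]=[CH:1]\C>>COC(=O)[N:8]1[N:9](C)[N:7](C)[C@H:5](C)[C@@H:1]1C`

Taken from left to right as drawn, each of the two reactions is a 1,3-dipolar cycloaddition of an azimine to an alkene.

What stays the same in the methyl member and the methoxycarbonyl member: the alkene, with its C5-C1 double bond and one methyl on each of those carbons, and the azimine chain N7, N9, N8. In that chain N7 carries a methyl and is doubly bonded to N9, N9 carries a methyl and the formal plus charge, and N8 carries the formal minus charge. Each left-hand side is these two separate molecules. Each right-hand side is one molecule, with a ring of five atoms: N7, N9, N8, C1, C5. The new bonds, the same in both members: N7-C5 and N8-C1. What is gone: the double bond between N7 and N9, as N7-N9 drops to a single bond; the double bond between C5 and C1, as C5-C1 drops to a single bond; and both formal charges. The one changed group is the one on N8: a methyl in the methyl member, a methoxycarbonyl in the methoxycarbonyl member, attached there through its carbonyl carbon. It sits directly on N8 on both sides: on the left-hand side on the charged chain end, on the right-hand side on a ring atom bonded to C1.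

What is compared throughout is the electronic reaction energy in the gas phase; which member has the lower, that is the more negative, reaction energy is said only for differences above 1.0 kcal/mol; the same structures, those optimised at B3LYP-D3(BJ)/def2-SVP, are used at both levels; a reaction energy is, for both members, the difference between the separate, relaxed molecules of the two sides, left-hand side subtracted from right-hand side.

The reaction energies at M06-2X/def2-TZVP are -33.0 kcal/mol (the methyl member) and -43.1 kcal/mol (the methoxycarbonyl member): the methoxycarbonyl member is lower in reaction energy by 10.1 kcal/mol.

Taken at ωB97M-V/def2-TZVP, the reaction energy is -34.8 kcal/mol in the methyl member's case and -43.3 kcal/mol in the methoxycarbonyl member's; the methoxycarbonyl member's reaction energy is the lower of the two, by 8.5 kcal/mol.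

Subtracting the methyl member's reaction energy from the methoxycarbonyl member's gives the energy of a formal exchange: the methoxycarbonyl member's reaction forwards, the methyl member's backwards.

Putting ωB97M-V/def2-TZVP in place of M06-2X/def2-TZVP shifts the methyl member's reaction energy by -1.8 kcal/mol and the methoxycarbonyl member's by -0.2 kcal/mol; the difference reads -10.1 kcal/mol at M06-2X/def2-TZVP and -8.5 kcal/mol at ωB97M-V/def2-TZVP and so changes by 1.6 kcal/mol.

Within the class (300 counted pairs from 222 reactions), this change of level shifts a reaction energy by 2.0 kcal/mol and the difference within a pair by 0.4 kcal/mol, median sizes; in eight pairs out of ten the difference changes by at most 0.7 kcal/mol; 226 pairs can be ranked at M06-2X/def2-TZVP, and at ωB97M-V/def2-TZVP the ranking is unchanged in 219, reversed in none and lost, as too close, in 7; this pair is one of the pairs counted for the class.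

In the case of one more pair from this class, the difference at ωB97M-V/def2-TZVP can be put equal to the one at M06-2X/def2-TZVP, a rule that is off by 0.7 kcal/mol or less eight times out of ten; of the 226 ranked pairs the ranking survives in 219; a difference changes by 0.4 kcal/mol in the median, a reaction energy on its own shifts by 2.0 kcal/mol: at least twice as much; the 0.7 kcal/mol reflects how the differences scatter, not how accurate either level is.

This pair: a change of 1.6 kcal/mol in the difference, outside the 0.7 kcal/mol that covers eight pairs in ten; the methoxycarbonyl member stays the lower member, at M06-2X/def2-TZVP and at ωB97M-V/def2-TZVP.

How often such an estimate holds was counted on some computed cases of the class; for further cases it may hold less often.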